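Which bonds have to be made and broken in `N#Cc1ccc([C:9](/[CH:4]=[CH:5]\[CH:6]=[CH2:7])=[CH2:3])cc1>>N#Cc1ccc([C:9]2=[CH:4][CH:5]=[CH:6][CH2:7][CH2:3]2)cc1`?

As drawn, from left to right, this step is a 6 pi electrocyclic ring closure.

One bond has to be made: C7-C3, between the two ends of the open chain. No bond has to be broken outright, as the remaining changes are changes of bond order along the chain. C6-C5 rises to a double bond, and so does C4-C9. C7-C6, C5-C4 and C9-C3 each drop to a single bond.

What does the reactant look like along that chain? It is an open run of six carbons, in the order C3, C9, C4, C5, C6, C7. Double bonds stand at C9-C3, C5-C4 and C7-C6, with single bonds at C4-C9 and C6-C5. Across the C5-C4 double bond, C9 and C6 stand cis as drawn.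

What sits at the reacting atoms? C3 and C7 are methylene ends with two hydrogens each. C4, C5 and C6 each bear one hydrogen. C9 is the one substituted atom of the chain: it carries a benzene ring, and that ring has a cyano group para to C9. No bond of the benzene ring or of the cyano group stands among those that change.

What is new in the product? A six-membered carbon ring, closed by C7-C3, in which C3 and C7 are now neighbouring methylene carbons. Its two double bonds stand at C4-C9 and C6-C5, and C9, now a ring atom, bears the cyanophenyl group.

Counted from the reactant at its lowest located minimum: electronic energies, gas phase, geometries from B3LYP-D3(BJ)/def2-SVP throughout.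

23.8 kcal/mol at B3LYP-D3(BJ)/def2-SVP, 27.0 kcal/mol at ωB97M-V/def2-TZVP: this step's barrier moves by +3.2 kcal/mol between the two.

Its class, 171 steps computed alike, has a median of +1.8 kcal/mol for that change, with eight of ten from +1.0 kcal/mol to +3.1 kcal/mol: this step lies over the upper end of that span.

The barrier at B3LYP-D3(BJ)/def2-SVP with the class's median added came within 1.3 kcal/mol of the barrier at ωB97M-V/def2-TZVP in eight of ten or more of these steps: allow for as much on a next step of the class.

For this step the sum did not come within the allowance: 25.6 kcal/mol, 1.4 kcal/mol from its barrier at ωB97M-V/def2-TZVP.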